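This discussion covers one step and one computed path, and it starts from the drawing: `COC(=O)[N-:8][N+:7](C)=[CH2:9].c1coc(C[C:4]#[CH:3])n1>>COC(=O)[N:8]1[N:7](C)[CH2:9][CH:3]=[C:4]1Cc1ncco1`. N8 carries the methoxycarbonyl group and a formal negative charge. Its neighbour N7 carries a methyl group and a formal positive charge, and N7 is double-bonded to C9, a methylene end. In the other partner, C3 is the terminal carbon of the triple bond and bears one hydrogen. C4, the inner carbon of that triple bond, bears a methylene linker that leads to a five-membered ring holding one oxygen and one nitrogen; the linker is attached to the ring carbon between those two atoms.

As drawn, from left to right, this step is a 1,3-dipolar cycloaddition of an azomethine imine to an alkyne.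

The bonds can be followed by number along the path. The bond orders are of Wiberg's kind, in the IAO basis. Two bonds form, C9-C3 and N8-C4, and they close a five-membered ring of N8, N7, C9, C3 and C4. As drawn, the methylene end C9 pairs with the terminal carbon C3, and N8, with its ester group, pairs with C4, the carbon with the linker. C9-N7 drops to a single bond. The triple bond C3-C4 appears as a ring double bond in the drawn product, and the two formal charges are gone there.

One convention governs the energies that come next. Unless the sentence names something else, read every energy as electronic energy at B3LYP-D3(BJ)/def2-SVP in the gas phase and every barrier as measured from the complex of the two partners.

The pairs of atoms to look at are C9 with C3 and N8 with C4. 2% into the stretch of the path in which the bonds change, the electronic energy at B3LYP-D3(BJ)/def2-SVP in the gas phase stands at 3.9 kcal/mol above the complex of the two partners; C9-C3 is 2.69 Å long (bond order 0.07), N8-C4 is 2.62 Å long (0.06).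

Where does the transition state lie? The transition state comes at 32% of the stretch of the path in which the bonds change.

How high does it stand? The climb comes out as a barrier that comes to 8.7 kcal/mol above the complex of the two partners, in electronic energy at B3LYP-D3(BJ)/def2-SVP in the gas phase, and beside it stands a barrier that comes to 11.4 kcal/mol above the complex of the two partners, in electronic energy at ωB97M-V/def2-TZVP//B3LYP-D3(BJ)/def2-SVP in the gas phase.

How far have the two forming bonds changed at the transition state? The two forming bonds have made 25% of their change in bond order at the transition state, on average: by that measure (under 40% early, over 60% late) it is early; where it lies on the way, in per cent of the stretch, is another measure.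

Along the path the bonds change in one stage.

The atoms to look at are again C9 with C3 and N8 with C4, now close to the far side of the stretch. 98% into the stretch of the path in which the bonds change, the electronic energy at B3LYP-D3(BJ)/def2-SVP in the gas phase stands at 47.7 kcal/mol below the complex of the two partners; C9-C3 is 1.54 Å long (bond order 0.99), N8-C4 is 1.56 Å long (0.95).

From the point at 98% of that stretch the energy has 13.3 kcal/mol yet to fall to the minimum at the product end of the path.

For the whole step the calculation gives a reaction energy that comes to -61.0 kcal/mol between the minima at the two ends of the path, in electronic energy at B3LYP-D3(BJ)/def2-SVP in the gas phase.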